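`C/[CH:4]=[CH:2]/[CH:7]=[CH:8]/C.COCC[CH:3]=[O:9]`

Six atoms make up the ring of this exo saddle point, the ring in which the bonds change: C4, C2, C7, C8, O9 and C3, in the step `C/[CH:4]=[CH:2]/[CH:7]=[CH:8]/C.COCC[CH:3]=[O:9]>>COCC[C@@H:3]1[C@@H:4](C)[CH:2]=[CH:7][C@@H:8](C)[O:9]1`.

As drawn, from left to right, this step is a hetero-Diels-Alder reaction of a diene with a heterodienophile.

Reading the drawing for my own later use: the diene carries double bonds at C4-C2 and C7-C8, with a single bond at C2-C7 between them, and a methyl group sits on each of its end carbons, C4 and C8. The partner has its double bond at C3-O9, and C3 carries a two-carbon chain that ends in a methoxy group. C4-C3 forms, and C8-O9 forms in the same step. C4-C2 drops to a single bond, C7-C8 drops to a single bond, C3-O9 drops to a single bond, and C2-C7 rises to a double bond. The product is a six-membered ring with O9 as its one oxygen, and C3, C4 and C8 are stereocentres as drawn.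

The saddle point and the minima on both sides were optimised at B3LYP-D3(BJ)/def2-SVP, the geometry's own level. Every other level here is a single point on those geometries. So, two questions for later me: what does each change of level do to the barrier, and how high is the barrier at each level?

One convention for the rest of these notes: unless the sentence names something else, read every energy as electronic energy at B3LYP-D3(BJ)/def2-SVP in the gas phase and every barrier as measured from the separated molecules.

Shifts come first. For the first single point, in electronic energy in the gas phase, the change from B3LYP-D3(BJ)/def2-SVP to B3LYP/6-31G(d)//B3LYP-D3(BJ)/def2-SVP raises the barrier, counted from the separated molecules, by 8.6 kcal/mol. Keeping the same name of functional and taking the next basis set, in electronic energy in the gas phase, the change from B3LYP-D3(BJ)/def2-SVP to B3LYP/def2-SVP//B3LYP-D3(BJ)/def2-SVP raises the barrier, counted from the separated molecules, by 9.3 kcal/mol. On to the next functional, in electronic energy in the gas phase, the change from B3LYP-D3(BJ)/def2-SVP to PBE0-D3(BJ)/def2-SVP//B3LYP-D3(BJ)/def2-SVP lowers the barrier, counted from the separated molecules, by 1.4 kcal/mol. With its second basis set, in electronic energy in the gas phase, the change from B3LYP-D3(BJ)/def2-SVP to PBE0-D3(BJ)/def2-TZVP//B3LYP-D3(BJ)/def2-SVP moves the barrier, counted from the separated molecules, by 0.8 kcal/mol: the two values count as about the same. For the last functional on my page, in electronic energy in the gas phase, the change from B3LYP-D3(BJ)/def2-SVP to ωB97X-D/def2-SVP//B3LYP-D3(BJ)/def2-SVP raises the barrier, counted from the separated molecules, by 3.6 kcal/mol.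

Now the barriers themselves, starting from the geometry's own level and then in the same order. Keeping the structures of the saddle point and of the minima on both sides as B3LYP-D3(BJ)/def2-SVP gave them, the barrier in electronic energy above the separated molecules in the gas phase is 21.9 kcal/mol at B3LYP-D3(BJ)/def2-SVP, 30.5 kcal/mol at B3LYP/6-31G(d), 31.2 kcal/mol at B3LYP/def2-SVP, 20.5 kcal/mol at PBE0-D3(BJ)/def2-SVP, 22.7 kcal/mol at PBE0-D3(BJ)/def2-TZVP and 25.5 kcal/mol at ωB97X-D/def2-SVP.

The two ends of the path get their own paragraph, in the same order of levels. The geometry's own level has a reaction energy of -25.0 kcal/mol in electronic energy between the separate, relaxed molecules of the two sides at B3LYP-D3(BJ)/def2-SVP in the gas phase. The first single point comes to a reaction energy of -15.8 kcal/mol in electronic energy between the separate, relaxed molecules of the two sides at B3LYP/6-31G(d)//B3LYP-D3(BJ)/def2-SVP in the gas phase. Its neighbour comes to a reaction energy of -16.0 kcal/mol in electronic energy between the separate, relaxed molecules of the two sides at B3LYP/def2-SVP//B3LYP-D3(BJ)/def2-SVP in the gas phase. The next functional brings a reaction energy of -32.8 kcal/mol in electronic energy between the separate, relaxed molecules of the two sides at PBE0-D3(BJ)/def2-SVP//B3LYP-D3(BJ)/def2-SVP in the gas phase. Its second basis set brings a reaction energy of -27.5 kcal/mol in electronic energy between the separate, relaxed molecules of the two sides at PBE0-D3(BJ)/def2-TZVP//B3LYP-D3(BJ)/def2-SVP in the gas phase. My page closes with a reaction energy of -30.8 kcal/mol in electronic energy between the separate, relaxed molecules of the two sides at ωB97X-D/def2-SVP//B3LYP-D3(BJ)/def2-SVP in the gas phase.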